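Let us begin with the groups at the reacting atoms in `C[N-:7][N+:9]#[C:4]C(F)(F)F.CC(=O)OCC[C:1]#[CH:6]>>CC(=O)OCC[c:1]1[n:7](C)[n:9][c:4](C(F)(F)F)[cH:6]1`. The step drawn here, read from left to right, is a 1,3-dipolar cycloaddition of a nitrile imine to an alkyne.

What do you see on the left? One molecule, `C[N-:7][N+:9]#[C:4]C(F)(F)F`, is the nitrile imine: a methyl group sits on N7, which carries the formal negative charge, and a trifluoromethyl group sits on C4. Between them stands N9, with the formal positive charge and a triple bond to C4. The other molecule, `[CH:6]#[C:1]CCOC(C)=O`, is the alkyne, and a terminal one: C6 carries a hydrogen, and C1 carries a two-carbon chain that ends in the oxygen of an acetate ester.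

Which end meets which? You read that off the right-hand side, `CC(=O)OCC[c:1]1[cH:6][c:4](C(F)(F)F)[n:9][n:7]1C`. N7-C1 is a new bond, so the nitrogen with the methyl group stands next to the carbon with the ester chain. C4-C6 is the other new bond, so the carbon with the trifluoromethyl group stands next to the carbon with the hydrogen. These two new bonds close a pyrazole, a ring of five atoms: C1, N7, N9, C4 and C6. And the formal charges? The product is drawn with none at N7 or N9. What is gone from the drawing? C4-N9 and C6-C1 are each drawn triple on the left, and on the right each is a bond of the ring.

For both reaction energies the reactant side's energy is taken off the product side's: a difference between the separate, relaxed molecules of the two sides; in this class two molecules become one; the geometries, the harmonic frequencies and the energies all come from one level, B3LYP-D3(BJ)/def2-SVP in the gas phase. In electronic energy the reaction energy is -120.2 kcal/mol, with zero-point energy -114.1 kcal/mol: this step's correction comes to +6.1 kcal/mol. Every vibration keeps some energy even at absolute zero, its zero-point energy; one molecule made from two has more vibrations than the two had together. Taking every class together, over 22,029 computed steps in which two molecules become one, none larger than 28 non-hydrogen atoms, the middle one of the corrections is +4.5 kcal/mol; four in five stay between +3.4 kcal/mol and +5.6 kcal/mol; for a similar step of a class not counted here: add 4.5 kcal/mol to its electronic reaction energy; margin 1.1 kcal/mol. That margin comes from the classes counted, most of them cycloadditions, and holds less often outside them. Counting this class alone, 384 steps give a median correction of +5.8 kcal/mol, four in five between +5.3 kcal/mol and +7.0 kcal/mol; this step lies inside that range. With the class known, add 5.8 kcal/mol to a further step's electronic reaction energy to get the one with zero-point energy, with a margin of 1.2 kcal/mol, as far as that range reaches from the median; such a margin covers the correction alone and says nothing of how accurate either reaction energy is. Here the rule by the count of molecules yields -115.7 kcal/mol and the calculation -114.1 kcal/mol: a gap of 1.6 kcal/mol, outside that rule's margin of 1.1 kcal/mol. Worked with the class's median, -120.2 kcal/mol plus 5.8 kcal/mol comes to -114.4 kcal/mol, 0.3 kcal/mol from the computed -114.1 kcal/mol, inside the class's margin of 1.2 kcal/mol; here the class's rule comes nearer.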